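`N#CC[N:1]=[N+:3]=[N-:6].CC(C)(C)OC[C:5]#[CH:9]`

Start with a ring of five atoms, N1, N3, N6, C9 and C5, and see where they come from in this reaction: `N#CC[N:1]=[N+:3]=[N-:6].CC(C)(C)OC[C:5]#[CH:9]>>CC(C)(C)OC[c:5]1[n:1](CC#N)[n:3][n:6][cH:9]1`. The step drawn here, read from left to right, is a 1,3-dipolar cycloaddition of an azide to an alkyne. What can you read off the drawing? N1-C5 forms and N6-C9 forms, two new bonds, and these close the ring, while N1-N3, N3-N6 and C5-C9 stay in place as its links. N1 carries the cyanomethyl group and C5 carries the tert-butoxymethyl group, so the two substituents end up on neighbouring ring atoms, and C9 keeps its hydrogen.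

Now the questions for today. How high is the barrier? Which kind of energy do you mean, and from where do you count?

First, fix the convention: energies are given in electronic energy at ωB97M-V/def2-TZVP//B3LYP-D3(BJ)/def2-SVP in the gas phase and a barrier is counted from the separated molecules, unless something else is named. On that footing the step has a 13.4 kcal/mol barrier above the separated molecules, in electronic energy at ωB97M-V/def2-TZVP//B3LYP-D3(BJ)/def2-SVP in the gas phase. Let us walk through the kinds of energy from there.

Zero-point energy is the vibrational energy that a molecule keeps even in its lowest quantum state. With this term included, the step shows a 14.5 kcal/mol barrier above the separated molecules, in electronic energy with zero-point energy at ωB97M-V/def2-TZVP//B3LYP-D3(BJ)/def2-SVP in the gas phase. What about enthalpy? The calculation finds a 14.0 kcal/mol barrier above the separated molecules, in enthalpy at ωB97M-V/def2-TZVP//B3LYP-D3(BJ)/def2-SVP in the gas phase. Next comes free energy, with a 27.8 kcal/mol barrier above the separated molecules, in free energy (harmonic, 1 atm) at ωB97M-V/def2-TZVP//B3LYP-D3(BJ)/def2-SVP in the gas phase. Now treat the low modes after Grimme, and you read a 28.4 kcal/mol barrier above the separated molecules, in free energy (low modes after Grimme, 1 atm) at ωB97M-V/def2-TZVP//B3LYP-D3(BJ)/def2-SVP in the gas phase. And the standard state? Change it in the harmonic treatment and you find a 25.9 kcal/mol barrier above the separated molecules, in free energy (harmonic, 1 M) at ωB97M-V/def2-TZVP//B3LYP-D3(BJ)/def2-SVP in the gas phase. Change it with the Grimme treatment and the step has a 26.5 kcal/mol barrier above the separated molecules, in free energy (low modes after Grimme, 1 M) at ωB97M-V/def2-TZVP//B3LYP-D3(BJ)/def2-SVP in the gas phase.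

So far, every count began at the separated molecules. Where else can you begin? At the complex that the two partners form, the minimum at the reactant end of the path. The step then has a 21.4 kcal/mol barrier above the complex of the two partners, in electronic energy at ωB97M-V/def2-TZVP//B3LYP-D3(BJ)/def2-SVP in the gas phase. Turn back to free energy and you find a 23.1 kcal/mol barrier above the complex of the two partners, in free energy (harmonic, 1 atm) at ωB97M-V/def2-TZVP//B3LYP-D3(BJ)/def2-SVP in the gas phase. How far apart do the two zeros lie? Counted from the complex of the two partners the barrier in electronic energy at B3LYP-D3(BJ)/def2-SVP in the gas phase is 10.9 kcal/mol higher than counted from the separated molecules. The depth of the complex is no sharp number here: in a double-zeta basis close partners borrow each other's basis functions, and that lowers both the complex and the transition state by a few kcal/mol against the separated molecules.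

Where does the step lead? It leads to the closed ring, with N1-C5 and N6-C9 in place. The path has a -69.2 kcal/mol reaction energy between the minima at the two ends of the path, in electronic energy at B3LYP-D3(BJ)/def2-SVP in the gas phase. The step shows a -70.3 kcal/mol reaction energy between the minima at the two ends of the path, in electronic energy at ωB97M-V/def2-TZVP//B3LYP-D3(BJ)/def2-SVP in the gas phase.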